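Study notes on one step, atoms labelled as drawn: `C[C:9](=[CH2:4])[O:8][CH2:6]/[CH:5]=[CH:7]/c1cccc(C#N)c1>>C[C:9]([CH2:4][C@H:7](c1cccc(C#N)c1)[CH:5]=[CH2:6])=[O:8]`.

On seeing the structures the forecaster pictured a cyclic transition state of six atoms, with the carbonyl at C9-O8 and the shifted double bond of the allyl part both partly made. As drawn, from left to right, this step is a Claisen-type [3,3]-sigmatropic rearrangement of an allyl vinyl or allyl aryl ether, sulfide or amine.

Reading the drawing on the left: O8 links C9 and C6. C9 carries a methyl group and a double bond to C4. C6 is joined to C5, C5 has a double bond to C7, and C7 carries a benzene ring with a cyano group in the meta position. On the right, C9 is a ketone carbon bearing the methyl group and C4, and C7 now carries the ring, C4 and C5, with a terminal double bond at the far end. So C4-C7 forms and O8-C6 breaks. C9-O8 rises to a double bond and C4-C9 drops to a single bond. C6-C5 rises to a double bond and C5-C7 drops to a single bond.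

The forecaster argued that the groups would pull the barrier in two opposite ways. The methyl group on C9 and the growing carbonyl should help the oxygen-carbon bond loosen, and that should lower the barrier. The forecaster reasoned that the aryl ring would stabilise the reactant through conjugation with C5-C7, and it thought that this conjugation would be lost as C7 became the new benzylic centre. The meta cyano group should slightly temper any benzylic stabilisation of the forming bond. The forecaster concluded that the lost conjugation would put the barrier a little above that of a typical substituted allyl vinyl ether.

On geometry the forecaster expected the breaking of the old bond to lead, with the oxygen-carbon bond stretched while the carbon-carbon bond would still be rather long. The forecaster assumed that the aryl group on C7 would bring the forming bond a little further in than in the unsubstituted case. The forecaster judged that the transition state would be central, roughly midway between reactant and product.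

Now the calculation, geometry to begin with. Its transition state has the reacting atoms in a ring of six, in a chair. For the ether bond the optimised structures have O8-C6 at 1.42 Å at the reactant end of the path and O8-C6 at 1.96 Å at the transition state. The forecast of 1.95 Å for O8-C6 is 0.01 Å shorter than the calculated value and counts as a hit. The new carbon-carbon contact comes out as C4-C7 at 2.36 Å. The forecast of 2.25 Å for C4-C7 is 0.11 Å shorter than the calculated value and counts as a hit. Next to that stands C4-C7 at 1.55 Å at the product end of the path.

A note on terms: by bond order is meant the Wiberg bond order in the IAO basis, by charge the IAO charge, at B3LYP-D3(BJ)/def2-SVP. Inside the ring the calculation has C4-C7 with a bond order of 0.30 at the transition state and O8-C6 with a bond order of 0.40. Around C9 stand C9-O8 with a bond order of 1.38 and C4-C9 with a bond order of 1.47. Around C5 stand C6-C5 with a bond order of 1.43 and C5-C7 with a bond order of 1.45.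

Charges go in pairs, each atom at both places. For the ends of the ether bond there are O8 with a charge of -0.35 e at the reactant end of the path and O8 with a charge of -0.43 e at the transition state, then C6 with a charge of -0.04 e at the reactant end of the path and C6 with a charge of -0.13 e at the transition state. For the ends of the new bond there are C4 with a charge of -0.36 e at the reactant end of the path and C4 with a charge of -0.32 e at the transition state, then C7 with a charge of -0.14 e at the reactant end of the path and C7 with a charge of -0.08 e at the transition state.

How far have the two main bonds come? C4-C7 has covered 31% of the way to its product bond order, and O8-C6 has covered 58% of the way to its product bond order. The two forming and breaking bonds have made 44% of their change in bond order on average. At the transition state, O8-C6 is further along than C4-C7. The path has a single stage. The blind forecast that the transition state would be central holds: the saddle point is central.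

Energies come at the end of these notes. Energies are given in free energy (harmonic, 1 atm) at ωB97M-V/def2-TZVP//B3LYP-D3(BJ)/def2-SVP in the gas phase, unless something else is named, and a barrier is counted from the reactant at its lowest located minimum. The balance of the whole step stands at a reaction energy in free energy (harmonic, 1 atm) between the separate, relaxed molecules of the two sides at ωB97M-V/def2-TZVP//B3LYP-D3(BJ)/def2-SVP in the gas phase that comes to -17.7 kcal/mol. For the climb itself the calculation has a barrier in free energy (harmonic, 1 atm) above the reactant at its lowest located minimum at ωB97M-V/def2-TZVP//B3LYP-D3(BJ)/def2-SVP in the gas phase that comes to 32.7 kcal/mol. The blind forecast of 29.0 kcal/mol for the barrier in free energy (harmonic, 1 atm) above the reactant at its lowest located minimum at ωB97M-V/def2-TZVP//B3LYP-D3(BJ)/def2-SVP in the gas phase lies 3.7 kcal/mol under the calculated value.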